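`C[N-:8][N+:4]#[C:3]c1ccc(F)cc1.C[N:7]=[CH2:9]`

The bonds to be made, C3-N7 and N8-C9, and the multiple bonds to be given up, C3-N4 and N7-C9, stand between the labelled atoms of `C[N-:8][N+:4]#[C:3]c1ccc(F)cc1.C[N:7]=[CH2:9]>>C[N:8]1[N:4]=[C:3](c2ccc(F)cc2)[N:7](C)[CH2:9]1`. The step drawn here, read from left to right, is a 1,3-dipolar cycloaddition of a nitrile imine to an imine. The nitrile imine `C[N-:8][N+:4]#[C:3]c1ccc(F)cc1` is a chain of three atoms: C3 is triple-bonded to N4, which carries a formal positive charge, and N4 is singly bonded to N8, which carries a formal negative charge. A methyl group stands on N8 and a para-fluorophenyl ring on C3. The imine `C[N:7]=[CH2:9]` has a double bond between N7 and C9, with a methyl group on N7 and two hydrogens on the methylene end C9. The product `C[N:8]1[N:4]=[C:3](c2ccc(F)cc2)[N:7](C)[CH2:9]1` is a neutral ring of five atoms, in the order N8, N4, C3, N7, C9. On the product side, C3-N7 forms between the aryl-bearing carbon and the imine nitrogen, and N8-C9 forms between the negatively charged nitrogen and the methylene carbon. No bond is lost outright: C3-N4 drops to a double bond, and N7-C9 drops to a single bond. C9 is now a ring methylene between N7 and N8. All energies are electronic energies in the gas phase; both levels are run on one set of geometries, from B3LYP-D3(BJ)/def2-SVP; by reaction energy is meant the difference between the separate, relaxed molecules of the two sides. The reaction energy of this step is -62.1 kcal/mol at B3LYP-D3(BJ)/def2-SVP, -66.5 kcal/mol at ωB97M-V/def2-TZVP: a shift of -4.4 kcal/mol. In this class, with 49 steps counted, shifts run from -4.9 kcal/mol to -1.7 kcal/mol in eight cases of ten, with a median of -3.0 kcal/mol; this step is among those counted and lies inside that span. For a further step in this class, the class's rule gives that step's reaction energy at ωB97M-V/def2-TZVP as the one at B3LYP-D3(BJ)/def2-SVP less 3.0 kcal/mol, usually to within 1.9 kcal/mol, as far as that span reaches from the median; the margin is on the shift between the two levels alone, not on how accurate either level is. Applied to this step, the rule turns -62.1 kcal/mol into -65.1 kcal/mol (less 3.0 kcal/mol), against -66.5 kcal/mol at ωB97M-V/def2-TZVP, a gap of 1.4 kcal/mol, inside the margin.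

How often such an estimate holds was counted on some computed cases of the class; for further cases it may hold less often.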